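`[CH2:7]=[N+:4]=[N-:5].COB(OC)[C:2]#[CH:3]`

Let us start with the bonds. Two new bonds have to close, C7-C2 and N5-C3, and with them the two partners become one ring. The partners are `[CH2:7]=[N+:4]=[N-:5]` and `COB(OC)[C:2]#[CH:3]`, and the product is `COB(OC)[C:2]1=[CH:3][N:5]=[N:4][CH2:7]1`. C7 is the methylene end of the first partner and N5 its terminal nitrogen. C2 is the alkyne carbon that bears the boron group, C3 the one that bears hydrogen. As drawn, C2-C3 drops to a double bond, and C7-N4 drops to a single bond. At the saddle point the reacting atoms form a ring of five atoms.

What do we mean when we ask how high the barrier is? In which kind of energy do we count, and how does the answer depend on the level? We fix a convention before any number goes on the board: barriers are counted from the complex of the two partners; unless something else is named they are given in electronic energy, in the gas phase, at ωB97M-V/def2-TZVP//B3LYP-D3(BJ)/def2-SVP.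

We begin with the levels, all on the same geometries: on the geometries optimised at B3LYP-D3(BJ)/def2-SVP, the saddle point's and those of the minima on both sides, the barrier in electronic energy above the complex of the two partners in the gas phase comes to 17.2 kcal/mol at B3LYP-D3(BJ)/def2-SVP, 15.5 kcal/mol at B3LYP-D3(BJ)/6-31G(d), 19.7 kcal/mol at M06-2X/def2-TZVP and 18.7 kcal/mol at ωB97M-V/def2-TZVP. Set against the geometry's own level, going from B3LYP-D3(BJ)/def2-SVP to B3LYP-D3(BJ)/6-31G(d)//B3LYP-D3(BJ)/def2-SVP, in electronic energy in the gas phase, lowers the barrier, counted from the complex of the two partners, by 1.7 kcal/mol. In the other direction, going from B3LYP-D3(BJ)/def2-SVP to M06-2X/def2-TZVP//B3LYP-D3(BJ)/def2-SVP, in electronic energy in the gas phase, raises the barrier, counted from the complex of the two partners, by 2.5 kcal/mol.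

Now we keep the level and walk through the kinds of energy. With the vibrations at rest included, the calculation finds a barrier of 19.3 kcal/mol in electronic energy with zero-point energy above the complex of the two partners at ωB97M-V/def2-TZVP//B3LYP-D3(BJ)/def2-SVP in the gas phase. Next on the board comes a barrier of 18.1 kcal/mol in enthalpy above the complex of the two partners at ωB97M-V/def2-TZVP//B3LYP-D3(BJ)/def2-SVP in the gas phase. Then the free energy, for which we write a barrier of 21.2 kcal/mol in free energy (harmonic, 1 atm) above the complex of the two partners at ωB97M-V/def2-TZVP//B3LYP-D3(BJ)/def2-SVP in the gas phase. What does the handling of the low modes do to it? Treated the other way, the same saddle point shows a barrier of 20.7 kcal/mol in free energy (low modes after Grimme, 1 atm) above the complex of the two partners at ωB97M-V/def2-TZVP//B3LYP-D3(BJ)/def2-SVP in the gas phase.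

One choice is left, the standard state. The standard state of a free energy for dissolved species is a fixed reference concentration of each species, in place of the fixed reference pressure used for a gas. With that reference concentration and harmonic modes, the computed value is a barrier of 21.2 kcal/mol in free energy (harmonic, 1 M) above the complex of the two partners at ωB97M-V/def2-TZVP//B3LYP-D3(BJ)/def2-SVP in the gas phase.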